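As drawn, the dipole `CC/[CH:8]=[N+:3](/C)[O-:4]` carries an ethyl group on C8 and a methyl group on N3, with O4 as its other reacting end. Two alkenes meet it, `COC[CH:2]=[CH2:1]` and `COC(=O)[CH:2]=[CH2:1]`, and each has a methylene end at C1 and its substituent on C2. The methoxymethyl member is written `CC/[CH:8]=[N+:3](/C)[O-:4].COC[CH:2]=[CH2:1]>>CC[C@H:8]1[N:3](C)[O:4][CH2:1][C@@H:2]1COC`, and the methoxycarbonyl member `CC/[CH:8]=[N+:3](/C)[O-:4].COC(=O)[CH:2]=[CH2:1]>>CC[C@H:8]1[N:3](C)[O:4][CH2:1][C@@H:2]1C(=O)OC`. In both, C8-C2 forms and O4-C1 forms, so a ring of five atoms closes. C8-N3 drops to a single bond, and so does C2-C1. The one thing changed is the group on C2, an atom that gains a bond: methoxymethyl in one member, methoxycarbonyl in the other.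

The forecaster expected the ester group to conjugate with the double bond and to pull electron density from it. The forecaster reasoned that this would bring the empty orbital of the alkene closer to the filled orbital of the dipole. The methoxymethyl group should leave the alkene like a simple terminal alkene, with a wider orbital gap to the dipole. The forecaster expected the methoxycarbonyl member to have the lower barrier and guessed a size for the gap.

Unless something else is named, an energy here is an electronic energy at ωB97M-V/def2-TZVP on geometries from B3LYP-D3(BJ)/def2-SVP in the gas phase and a barrier is counted from the separated molecules. The blind forecast that the methoxycarbonyl member would have the lower barrier holds: the barrier in electronic energy above the separated molecules at ωB97M-V/def2-TZVP//B3LYP-D3(BJ)/def2-SVP in the gas phase for the methoxycarbonyl member, 7.5 kcal/mol, is lower than that for the methoxymethyl member, 13.9 kcal/mol. Concerning the size of the gap, the blind forecast of 3.0 kcal/mol for the gap by which the methoxycarbonyl member would lie below the other, both barriers taken in electronic energy above the separated molecules at ωB97M-V/def2-TZVP//B3LYP-D3(BJ)/def2-SVP in the gas phase, came out 3.4 kcal/mol too small. In the calculation, the barrier in electronic energy above the separated molecules at ωB97M-V/def2-TZVP//B3LYP-D3(BJ)/def2-SVP in the gas phase of the methoxycarbonyl member lies 6.4 kcal/mol below that of the methoxymethyl member. For comparison, the barrier in electronic energy above the separated molecules at B3LYP-D3(BJ)/def2-SVP in the gas phase for the methoxycarbonyl member, 2.4 kcal/mol, is lower than that for the methoxymethyl member, 8.6 kcal/mol.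

The transition states come next. The varied group sits on C2, and the bond to examine is the one reaching that atom, C8-C2. C8-C2 at the transition state of the methoxymethyl member, 2.15 Å, is shorter than that bond at the transition state of the methoxycarbonyl member, 2.25 Å. At the methylene end of the alkene, the bond in question is O4-C1. O4-C1 at the transition state of the methoxymethyl member, 2.09 Å, is longer than that bond at the transition state of the methoxycarbonyl member, 1.94 Å. These two distances raise the question of how the forming bonds compare in their progress. By bond order is meant the Wiberg bond order in the IAO basis, at B3LYP-D3(BJ)/def2-SVP. In these terms, the mean share of their change in bond order that the two forming bonds have made at the transition state of the methoxymethyl member, 40%, and that at the transition state of the methoxycarbonyl member, 41%, are about the same. The evenness of the two forming bonds is a separate quantity: the synchronicity at the transition state of the methoxymethyl member, 0.96, is larger than that at the transition state of the methoxycarbonyl member, 0.86. Along the path, the transition state is central in both members. The step ends in the products `CC[C@@H]1[C@@H](COC)CON1C` and `CC[C@@H]1[C@@H](C(=O)OC)CON1C`, and the reaction energy in electronic energy between the separate, relaxed molecules of the two sides at ωB97M-V/def2-TZVP//B3LYP-D3(BJ)/def2-SVP in the gas phase for the methoxymethyl member, -32.7 kcal/mol, and that for the methoxycarbonyl member, -31.7 kcal/mol, are about the same.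

Does the O4-C1 distance at the transition state go along with the barrier here?

In this pair the lower barrier in electronic energy above the separated molecules at ωB97M-V/def2-TZVP//B3LYP-D3(BJ)/def2-SVP in the gas phase goes with the shorter O4-C1 distance at the transition state.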